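`Fc1cc(F)cc([C:2]2=[CH:3][C@@H:9]3O[C@H:1]2[CH:8]=[CH:4]3)c1>>Fc1cc(F)cc(-[c:2]2[cH:3][cH:9]o[cH:1]2)c1.[CH:4]#[CH:8]`

`CC(C)O[C:2]1=[CH:3][C@H:9]2O[C@@H:1]1[CH:8]=[CH:4]2>>CC(C)O[c:2]1[cH:3][cH:9]o[cH:1]1.[CH:4]#[CH:8]`

The two reactions drawn here belong to one class: read from left to right, each is a retro-Diels-Alder loss of an alkyne from a 7-oxanorbornadiene to a furan.

The single change between the two structures is the group on C2: the 3,5-difluorophenyl member carries a benzene ring with two fluorine atoms, joined to C2 through a ring carbon, and the isopropoxy member carries an isopropyl group joined to C2 through an oxygen atom. The rest of the two starting molecules is the same. Each is built on a six-membered carbon ring, running C1, C2, C3, C9, C4, C8, with an oxygen atom bridging C1 and C9. That ring holds two double bonds on opposite sides, C3-C2 and C8-C4.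

In both members the same two bonds break, C9-C4 and C1-C8, and no new bond forms between atoms that were apart. C3-C2 drops to a single bond, while C9-C3 and C2-C1 each rise to a double bond. C8-C4, a double bond in the reactant, is a triple bond in the product.

C2 is an end of neither breaking bond. It sits next to C1, which is one end of C1-C8, and the changed group stands on it.

The bridging oxygen, C1, C2, C3 and C9 end up as a five-membered furan ring with the group of each member still on C2, and C4 and C8 leave as ethyne.

Both members' barriers are counted from the reactant at its lowest located minimum; every barrier below is an electronic energy at B3LYP-D3(BJ)/def2-SVP; a gap is called only where it is larger than 1.0 kcal/mol; both media use one set of geometries, optimised in the gas phase.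

In the gas phase the calculation gives 36.8 kcal/mol for the 3,5-difluorophenyl member and 38.8 kcal/mol for the isopropoxy member: the 3,5-difluorophenyl member has the lower barrier, by 2.0 kcal/mol.

In a conductor-like polarizable continuum model of toluene, the 3,5-difluorophenyl member has a barrier of 36.9 kcal/mol and the isopropoxy member one of 38.9 kcal/mol: the 3,5-difluorophenyl member has the lower barrier, by 2.0 kcal/mol.

With the change of medium the 3,5-difluorophenyl member's barrier moves by +0.1 kcal/mol and the isopropoxy member's by +0.1 kcal/mol: taken as the isopropoxy member's barrier less the 3,5-difluorophenyl member's, the gap is +2.0 kcal/mol before the change and after, the same to the tenth.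

Taking the counted pairs of the class together, 202 pairs of 157 reactions, 0.1 kcal/mol is the median size of a barrier's move and 0.1 kcal/mol that of a gap's; eight of ten gaps move by 0.2 kcal/mol or less; 95 of the pairs have a gap that is called in the gas phase: in the conductor-like model of toluene the order is kept in 93 of these, turned round in none and too close to call in 2; this pair is among those counted.

When a further pair of the class is taken up, the gap in the conductor-like model of toluene is usually found within 0.2 kcal/mol of the gap in the gas phase; a single barrier moves no further here than a gap: 0.1 kcal/mol in the median against 0.1 kcal/mol; how true the continuum model is lies outside these numbers.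

Here the gap moves by 0.0 kcal/mol, which is within the allowance of 0.2 kcal/mol; the pair's order holds: the 3,5-difluorophenyl member has the lower barrier in the gas phase and in the conductor-like model of toluene.

How often such an estimate holds was counted on some computed cases of the class; for further cases it may hold less often.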